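The bonds to be made and broken are read from `CO[C:6]1=[CH:2][C@@H:5]2[C:1](=O)[O:3][C@H:10]1[C:7](C(F)(F)F)=[CH:8]2>>O=[C:1]=[O:3].CO[c:6]1[cH:10][c:7](C(F)(F)F)[cH:8][cH:5][cH:2]1`: C5-C1 and C10-O3 break, and every other change lies between atoms already joined in the adduct. As drawn, from left to right, this step is a retro-Diels-Alder loss of carbon dioxide from the bicyclic adduct of a 2-pyrone and an alkyne. The reactant `CO[C:6]1=[CH:2][C@H:5]2[CH:8]=[C:7](C(F)(F)F)[C@@H:10]1[O:3][C:1]2=O` is a bicycle with C5 and C10 as bridgeheads, each carrying one hydrogen. Three bridges of two atoms link them. One bridge is the lactone unit: C1, the carbonyl carbon, is bonded to C5, and O3, the ring oxygen, is bonded to C10. Another bridge is the double bond C2-C6, with C2 attached to C5 and bearing one hydrogen, and C6 attached to C10 and bearing the methoxy group. The remaining bridge is the double bond C8-C7, with C8 attached to C5 and bearing one hydrogen, and C7 attached to C10 and bearing the trifluoromethyl group. C1 and O3 depart as one molecule, `O=[C:1]=[O:3]`, in which O3-C1 rises to a double bond beside the carbonyl oxygen of the adduct. The carbocycle of the adduct becomes the benzene ring of `CO[c:6]1[cH:2][cH:5][cH:8][c:7](C(F)(F)F)[cH:10]1`: C5-C8, C5-C2, C7-C10 and C10-C6 gain double-bond character. C5 and C10 now bear just their hydrogens as ring atoms, and C10 stands between C6 and C7, which places the methoxy and trifluoromethyl groups meta to each other. On geometries from B3LYP-D3(BJ)/def2-SVP throughout: electronic energies in the gas phase, with barriers from the reactant at its lowest located minimum. 20.9 kcal/mol at B3LYP/def2-SVP, 20.5 kcal/mol at B3LYP-D3(BJ)/def2-SVP: this step's barrier moves by -0.4 kcal/mol between the two. That move has a median of -0.4 kcal/mol in its class (357 steps computed alike) and runs from -0.7 kcal/mol to -0.1 kcal/mol in eight of ten: this step lies inside that span. The barrier at B3LYP-D3(BJ)/def2-SVP of a next step computed alike is estimated by its barrier at B3LYP/def2-SVP with the class's median added, give or take 0.3 kcal/mol: it held in eight of ten or more of these steps. With nothing added this step's barriers at B3LYP/def2-SVP and at B3LYP-D3(BJ)/def2-SVP lie 0.4 kcal/mol apart; adding the median gives 20.5 kcal/mol and leaves 0.0 kcal/mol: within the allowance. This step belongs to the 357 steps counted.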